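`CC(=O)c1ccc([C:3]2=[CH:5][C:4](=O)[C@@H:1]2C)cc1`

Notes to self, for rereading. Start with the drawing. C3 carries a phenyl ring with an acetyl group para to it, C1 carries a methyl group and one hydrogen, C4 carries the carbonyl oxygen, and C5 carries one hydrogen. C1 is a stereocentre in the reactant. The reactant ring has four atoms, and it holds one carbon-carbon double bond and one ketone carbonyl. The acetyl group is drawn the same on both sides of the arrow, and so is the phenyl ring. Here is the step as drawn: `CC(=O)c1ccc([C:3]2=[CH:5][C:4](=O)[C@@H:1]2C)cc1>>CC(=O)c1ccc(/[C:3]([CH:5]=[C:4]=O)=[CH:1]\C)cc1`.

As drawn, from left to right, this step is an electrocyclic ring opening of a cyclobutenone to a vinylketene.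

Now the bookkeeping from the drawing. Only one bond is drawn as lost outright: C4-C1 breaks. C3-C1 rises to a double bond. C4-C5 rises to a double bond. C5-C3 drops to a single bond. On the left C3 is joined to C1, C5 and the phenyl ring; on the right it still has all three neighbours, and C1 is a chain carbon with its methyl group and its hydrogen. C4 ends up with two neighbours, C5 and its oxygen, and a double bond to each. The right side has no ring left apart from the phenyl ring. The bond to watch along the path is C4-C1.

Two conventions before any numbers. What follows is electronic energy at B3LYP-D3(BJ)/def2-SVP in the gas phase wherever nothing else is named, with each barrier counted from the minimum at the reactant end of the path. By bond order is meant the Wiberg bond order in the IAO basis, by charge the IAO charge. The path runs in one stage.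

At what point of the stretch is C4-C1 half changed? C4-C1 is half changed at 48% of the stretch of the path in which the bonds change. Now look at C4-C1 again, and at the energy beside it. 51% into the stretch of the path in which the bonds change, the electronic energy at B3LYP-D3(BJ)/def2-SVP in the gas phase stands at 25.0 kcal/mol above the minimum at the reactant end of the path; C4-C1 is 2.08 Å long (bond order 0.45). Where does the transition state lie? The transition state lies at 52% of the stretch of the path in which the bonds change. How high is the barrier? Computed, it comes out as a 25.1 kcal/mol barrier in electronic energy above the minimum at the reactant end of the path at B3LYP-D3(BJ)/def2-SVP in the gas phase. Beside it stands a 27.9 kcal/mol barrier in electronic energy above the minimum at the reactant end of the path at ωB97M-V/def2-TZVP//B3LYP-D3(BJ)/def2-SVP in the gas phase. How far has the bond change come at the transition state? Judged by how far the bond change has come at the transition state, 56% (under 40% early, over 60% late), the transition state is central; the per cent of the stretch says where it lies on the way, which is another measure.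

Then C4-C1 again. 99% into the stretch of the path in which the bonds change, the electronic energy at B3LYP-D3(BJ)/def2-SVP in the gas phase stands at 14.3 kcal/mol above the minimum at the reactant end of the path; C4-C1 is 2.50 Å long (bond order 0.10). At 99% of that stretch the path is not yet at its end: the energy there lies 12.5 kcal/mol above the minimum at the product end of the path. The calculation gives a reaction energy in electronic energy between the minima at the two ends of the path at B3LYP-D3(BJ)/def2-SVP in the gas phase that comes to 1.8 kcal/mol.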